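Read the drawn reaction group by group: `C[OH:4].[H]/N=[C:3](/C)[C:6](=C)C>>C=[C:6](C)[O:4]C.[H]/N=[CH:3]/C`. C3 carries a methyl group and a double bond to the imine nitrogen, and it is joined to C6. C6 carries a methyl group and a methylene end. O4 carries a methyl group and H4. Partner A is `C[OH:4]`, which bears O4 and H4, and partner B is `[H]/N=[C:3](/C)[C:6](=C)C`, which bears C3 and C6. H4-C3 forms and O4-C6 forms, while O4-H4 breaks and C3-C6 breaks. The reacting atoms make a ring of four atoms at the transition state. The methylene end stays on C6 and the nitrogen stays on C3. For talk of how far each bond has moved, the bond orders are of Wiberg's kind, in the IAO basis and the charges are IAO charges, at B3LYP-D3(BJ)/def2-SVP.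

From the structures alone, the forecaster reasoned that this exchange would be among the most unfavourable arrangements a closed-shell molecule can pass through. It reasoned that cutting an unactivated carbon-carbon single bond while moving a hydrogen from oxygen to carbon would cost dearly. The forecaster thought the imine nitrogen and the methyl group on C6 would shave only a little from the barrier. The forecaster argued that C3-C6 would have to be largely broken before C3 could accept a hydrogen. It expected C3-C6 to be stretched far at the transition state. It expected H4-C3 to stay long there. It expected C3-C6 to be further along than H4-C3 at that point.

The calculation finds 1.53 Å for H4-C3 and 1.73 Å for O4-C6 and 1.12 Å for O4-H4 and 2.09 Å for C3-C6 at the transition state. On the carbon skeleton, the forecast of 2.10 Å for C3-C6 came out 0.01 Å too long, which counts as a hit. Turning to the carbon that receives the hydrogen, the forecast of 1.42 Å for H4-C3 came out 0.11 Å too short.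

How far has each bond come? C3-C6 has made 62% of its change in bond order, and H4-C3 has made 31% of its change in bond order. The blind forecast that C3-C6 would be further along than H4-C3 at the transition state holds: C3-C6 is further along than H4-C3 at the transition state. For the two other bonds, O4-C6 has made 54% of its change in bond order at the transition state, and O4-H4 has made 39% of its change in bond order. The four forming and breaking bonds have made 46% of their change in bond order on average, and the transition state is central. Along the path the bonds change in one stage.

Which partner gives up electrons? Partner A has given up 0.15 e of charge at the transition state, and partner B has taken up 0.15 e of charge at the transition state.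

How high is the climb? Energies are given in electronic energy at ωB97M-V/def2-TZVP//B3LYP-D3(BJ)/def2-SVP in the gas phase, unless something else is named, and a barrier is counted from the separated molecules. The climb comes out as a barrier of 96.3 kcal/mol in electronic energy above the separated molecules at ωB97M-V/def2-TZVP//B3LYP-D3(BJ)/def2-SVP in the gas phase. The blind forecast of 63.0 kcal/mol for the barrier in electronic energy above the separated molecules at ωB97M-V/def2-TZVP//B3LYP-D3(BJ)/def2-SVP in the gas phase came out 33.3 kcal/mol too low.

What does it take to bend each partner into shape? The electronic distortion energy of partner B at B3LYP-D3(BJ)/def2-SVP in the gas phase, 66.9 kcal/mol, is larger than that of partner A, 12.6 kcal/mol.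

The step ends with a 3.8 kcal/mol reaction energy in electronic energy between the separate, relaxed molecules of the two sides at ωB97M-V/def2-TZVP//B3LYP-D3(BJ)/def2-SVP in the gas phase.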